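Let us look at what is on the board before any energy comes up. We have two dienes, `[CH2:7]=[CH:5][C:4](=[CH2:3])CC` and `[CH2:7]=[CH:5][C:4](=[CH2:3])OC(C)=O`, and each meets the same partner, `[CH2:8]=[CH:9]C(N)=O`. That partner carries its amide group on C9, and its other alkene carbon, C8, is a plain methylene end. On the diene, C3 and C7 are the two methylene ends, and C4 and C5 are the inner carbons. C7 joins C9 and C3 joins C8, so a ring of six carbons closes, and C5-C4 rises to a double bond, while C3-C4, C5-C7 and C8-C9 drop to single bonds.

The one thing we change is the group on C4: an ethyl group in one member, an acetoxy group in the other, attached through its oxygen. C4 forms no new bond of its own, but it is bonded directly to C3, which does, so the change sits right next to a reacting end.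

The forecaster reasoned that the barrier would depend on how well the group on C4 sends electron density to C3. It argued that an oxygen lone pair on C4 should outweigh the weak donation of an ethyl group. It also thought that the ester carbonyl would drain part of that donation and would temper the gap. The forecaster concluded that the acetoxy member would have the lower barrier, and it guessed a figure for the gap.

Energies are given in electronic energy at ωB97M-V/def2-TZVP//B3LYP-D3(BJ)/def2-SVP in the gas phase, unless something else is named, and a barrier is counted from the separated molecules. The blind forecast that the acetoxy member would have the lower barrier holds: the barrier in electronic energy above the separated molecules at ωB97M-V/def2-TZVP//B3LYP-D3(BJ)/def2-SVP in the gas phase for the acetoxy member, 14.4 kcal/mol, is lower than that for the ethyl member, 17.3 kcal/mol. On the size of the difference, the blind forecast of 2.0 kcal/mol for the gap by which the acetoxy member would lie below the other, both barriers taken in electronic energy above the separated molecules at ωB97M-V/def2-TZVP//B3LYP-D3(BJ)/def2-SVP in the gas phase, came out 0.9 kcal/mol too small, which counts as a hit. For the pair on the board, the barrier in electronic energy above the separated molecules at ωB97M-V/def2-TZVP//B3LYP-D3(BJ)/def2-SVP in the gas phase of the acetoxy member lies 2.9 kcal/mol below that of the ethyl member.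

Now we go to the transition states and take the forming bonds one at a time. C3 is the reacting end bonded to C4, and we start with C3-C8, read beside C7-C9. C3-C8 at the transition state of the ethyl member, 2.11 Å, is shorter than C7-C9, 2.45 Å, and C3-C8 at the transition state of the acetoxy member, 2.12 Å, is shorter than C7-C9, 2.41 Å. Before we go on, bond orders are Wiberg bond orders in the IAO basis, at B3LYP-D3(BJ)/def2-SVP. The two members are about the same in the C3-C8 distance, the share of its change in bond order that C7-C9 has made and the share of its change in bond order that C3-C8 has made, all at the transition state.

That leaves C7, the other end of the diene, and C9, the carbon with the amide group. Here C7-C9 at the transition state of the acetoxy member, 2.41 Å, is shorter than that bond at the transition state of the ethyl member, 2.45 Å. Placed on the path as a whole, the transition state is early in both members.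

Then we walk on to the product ring. The reaction energy in electronic energy between the separate, relaxed molecules of the two sides at ωB97M-V/def2-TZVP//B3LYP-D3(BJ)/def2-SVP in the gas phase for the ethyl member, -47.7 kcal/mol, is higher than that for the acetoxy member, -51.9 kcal/mol.

We finish with one more look at the two barriers. The barrier in electronic energy above the separated molecules at B3LYP-D3(BJ)/def2-SVP in the gas phase for the ethyl member, 10.7 kcal/mol, is higher than that for the acetoxy member, 8.7 kcal/mol.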